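A: Start at the reactant end, `C[Si:5](C)(C)[N:8](c1cccc([N+](=O)[O-])c1)[CH:3]=[O:9]`. Si5 carries three methyl groups and is bonded to N8. N8 also carries C3 and a six-membered benzene ring, and that ring bears a nitro group in the meta position. C3 has one hydrogen and a double bond to O9.

B: Now show me the other side of the arrow.

A: `C[Si:5](C)(C)[O:9]/[CH:3]=[N:8]/c1cccc([N+](=O)[O-])c1`. Here Si5 is bonded to O9, O9 to C3, and C3 to N8 by a double bond. N8 still carries the ring with its nitro group, and C3 still has its hydrogen.

B: The chain of N8, C3 and O9 stands in both drawings, with N8 and O9 as its two ends. Si5 sits on one end in the left drawing and on the other end in the right one. Name the bonds for me.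

A: Si5-O9 forms and Si5-N8 breaks. N8-C3 rises to a double bond, and C3-O9 drops to a single bond. C3 stays bonded to both N8 and O9 in the two drawings. The step drawn here, read from left to right, is a 1,3-shift of a silyl group from nitrogen to oxygen.

B: The benzene ring and the three methyl groups are drawn alike on both sides, then, and the atoms to follow are Si5, N8, C3 and O9. Take me along the path.

A: For the energies, the level is B3LYP-D3(BJ)/def2-SVP in the gas phase and the energies are given in electronic energy, unless something else is named; a barrier is counted from the minimum at the reactant end of the path. For the bonds, by bond order is meant the Wiberg bond order in the IAO basis, by charge the IAO charge. Along the path the bonds change in one stage. Take the two bonds of Si5, to O9 and to N8. 26% into the stretch of the path in which the bonds change, the electronic energy at B3LYP-D3(BJ)/def2-SVP in the gas phase stands at 17.9 kcal/mol above the minimum at the reactant end of the path; Si5-O9 is 2.26 Å long (bond order 0.21), Si5-N8 is 1.99 Å long (0.55).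

B: Where does the transition state lie?

A: The transition state comes at 39% of the stretch of the path in which the bonds change. Judged by how far the bond changes have come, the transition state is central.

B: How high does it stand?

A: The climb comes to a barrier of 20.1 kcal/mol in electronic energy above the minimum at the reactant end of the path at B3LYP-D3(BJ)/def2-SVP in the gas phase. Beside it stands a barrier of 18.7 kcal/mol in electronic energy above the minimum at the reactant end of the path at ωB97M-V/def2-TZVP//B3LYP-D3(BJ)/def2-SVP in the gas phase.

B: What do Si5-O9 and Si5-N8 look like past the transition state?

A: 50% into the stretch of the path in which the bonds change, the electronic energy at B3LYP-D3(BJ)/def2-SVP in the gas phase stands at 18.9 kcal/mol above the minimum at the reactant end of the path; Si5-O9 is 1.94 Å long (bond order 0.47), Si5-N8 is 2.20 Å long (0.31). The point at 50% of that stretch is not the path's end: its energy stands 17.2 kcal/mol above the minimum at the product end of the path. The calculation gives a reaction energy of 1.7 kcal/mol in electronic energy between the minima at the two ends of the path at B3LYP-D3(BJ)/def2-SVP in the gas phase.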